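`o1[cH:6][cH:1][cH:4][cH:3]1.CC(=O)[C:8](C)=[CH2:5]`

The ring of atoms in which the bonds change at the saddle point has six members, C3, C4, C1 and C6 from one molecule and C5 and C8 from the other, in the reaction `o1[cH:6][cH:1][cH:4][cH:3]1.CC(=O)[C:8](C)=[CH2:5]>>CC(=O)[C@@:8]1(C)[C@H:3]2O[C@H:6]([CH:1]=[CH:4]2)[CH2:5]1`. As drawn, from left to right, this step is a Diels-Alder reaction. One partner is furan, `[cH:4]1[cH:1][cH:6]o[cH:3]1`, a five-membered ring whose oxygen joins C3 and C6; each of its four carbons bears one hydrogen. Written with localised bonds, it has double bonds at C6-C1 and C4-C3 and a single bond at C1-C4. The other partner, `[CH2:5]=[C:8](C)C(C)=O`, has a terminal methylene carbon, C5, doubly bonded to C8, and C8 bears a methyl group and an acetyl group. Two bonds form, C6-C5 and C3-C8. C5-C8 drops to a single bond, C6-C1 and C4-C3 each drop to a single bond, and C1-C4 rises to a double bond. In the product the oxygen bridges C3 and C6, C5 is a methylene group bonded to C6, and C8 carries its methyl and acetyl groups along with the new bond to C3. The two barriers are taken from the separated molecules; one level serves throughout, B3LYP-D3(BJ)/def2-SVP in the gas phase, for geometries and harmonic frequencies too; in this class two molecules meet at the saddle point. The transition state computed for this step is the exo one; the endo one lies lower in energy. At absolute zero the vibrations still hold energy, the zero-point energy; its change up to the saddle point corrects the electronic barrier. The electronic barrier of this step, 17.5 kcal/mol, becomes 18.9 kcal/mol with zero-point energy: the correction amounts to +1.4 kcal/mol. 3,922 steps of the class are counted: their median correction is +1.7 kcal/mol, and four of five run from +1.3 kcal/mol to +2.1 kcal/mol; this step's correction lies inside that range. A margin of 0.4 kcal/mol around the electronic barrier plus 1.7 kcal/mol took in at least four in five of these steps: keep it for a further step. For this step the sum is 19.2 kcal/mol, the computed barrier 18.9 kcal/mol: a gap of 0.3 kcal/mol, inside the margin.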